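`Fc1ccccc1[C:3]#[N+:8][S-:4].CS[CH:9]=[CH2:7]>>CS[C@@H:9]1[C:3](c2ccccc2F)=[N:8][S:4][CH2:7]1`

`CC[C:3]#[N+:8][S-:4].CS[CH:9]=[CH2:7]>>CC[C:3]1=[N:8][S:4][CH2:7][C@@H:9]1SC`

Read from left to right, both reactions drawn here are of one class: each is a 1,3-dipolar cycloaddition of a nitrile sulfide to an alkene.

The single change between the two structures is the group on C3. The 2-fluorophenyl member carries a benzene ring there, with fluorine on the ring carbon next to the point of attachment, and the ethyl member carries a two-carbon chain. This group stands directly on C3, an atom that gains a bond. The rest of the drawing is common to both members. The nitrile sulfide is the three-atom chain C3, N8, S4: C3 is triple-bonded to N8, which bears a formal positive charge, and N8 is singly bonded to S4, which bears a formal negative charge. The alkene has a methylsulfanyl group on C9, and C9 is double-bonded to C7, a terminal methylene. Two bonds form, C3-C9 and S4-C7, one at each end of the chain, and no bond breaks. C9-C7 drops to a single bond, and C3-N8 drops to a double bond. Each product is a neutral five-membered ring of C3, N8, S4, C7 and C9. In it, the changed group stands on C3, the methylsulfanyl group stands on the stereocentre C9, and C7 is a ring methylene bonded to S4.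

A barrier means, for both members, the height above the separated molecules; the barriers are given in electronic energy, in the gas phase; at 1.0 kcal/mol or less a gap counts as too close to call; the geometries come from B3LYP-D3(BJ)/def2-SVP for both levels.

At B3LYP/def2-SVP, the 2-fluorophenyl member has a barrier of 17.4 kcal/mol and the ethyl member one of 14.7 kcal/mol: the ethyl member has the lower barrier, by 2.7 kcal/mol.

The 2-fluorophenyl member comes to a barrier of 6.1 kcal/mol at B3LYP-D3(BJ)/def2-SVP, the ethyl member to one of 5.1 kcal/mol; at 1.0 kcal/mol apart the two are too close to call.

The 2-fluorophenyl member's barrier moves by -11.3 kcal/mol from B3LYP/def2-SVP to B3LYP-D3(BJ)/def2-SVP, the ethyl member's by -9.6 kcal/mol; the gap, the ethyl member's barrier less the 2-fluorophenyl member's, goes from -2.7 kcal/mol to -1.0 kcal/mol: a move of 1.7 kcal/mol.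

Across 522 counted pairs of 364 reactions in this class, a barrier's move has a median size of 9.3 kcal/mol, a gap's move one of 0.6 kcal/mol, and eight of ten gaps move by no more than 1.8 kcal/mol; counted over the 317 pairs whose gap is called at B3LYP/def2-SVP: the same order at B3LYP-D3(BJ)/def2-SVP in 227, the other order in 8, too close to call in 82; the count takes in this pair too.

Should a further pair of this class come up, the gap at B3LYP/def2-SVP carries over to B3LYP-D3(BJ)/def2-SVP as it is, within 1.8 kcal/mol in eight cases of ten; the barriers themselves move at least twice as far: 9.3 kcal/mol in the median against 0.6 kcal/mol; the 1.8 kcal/mol comes from the spread of the gaps' moves and says nothing of the error of either level.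

Worked on this pair: a move of 1.7 kcal/mol, within the allowance of 1.8 kcal/mol; the order of the two is called at B3LYP/def2-SVP and too close to call at B3LYP-D3(BJ)/def2-SVP.

How often such an estimate holds was counted on some computed cases of the class; for further cases it may hold less often.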